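Start with what the forecaster had in hand, and what was missing. It had the drawn structures, the list of bonds that change, and the question. It had no number from any calculation. You are in the same position for the next minute, so look at the reactant, `C=[C:6]1C[C@@H:9]1/[N:7]=[NH+:2]\[CH-:1]C`.

What do you see? A three-membered carbon ring carries an exocyclic methylene group on C6. The ring atom C9 is joined to N7, N7 is doubly bonded to N2, and N2 bears the formal positive charge. Next to it sits C1 with the formal negative charge and a methyl group. In the product, `C=[C:6]1C[CH:9]=[N:7][NH:2][CH:1]1C`, all formal charges are gone and the ring has six members. C1-C6 forms, C6-C9 breaks, C9-N7 rises to a double bond, and N2-N7 drops to a single bond.

How did the forecaster get from there to its guesses? The forecaster mistook C1 for the nucleophilic end of the charged chain; in an azomethine imine like this one, that end is the nitrogen N7. On that premise, it thought that C6 would accept the attack and stay a trigonal carbon throughout. The forecaster argued that cancelling the two charges and opening the small ring should push the step strongly toward the product. It expected an easy climb for that reason. The forecaster pictured a transition state that would come early, with the new bond still long. It reasoned that the ring bond would be stretched somewhat by then, since the opening was thought to answer the attack.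

Now the geometry of the saddle point. Where does the incoming carbon stand? The optimised structure has C1-C6 at 2.25 Å at the transition state, against C1-C6 at 1.51 Å at the product end of the path. On this distance, the blind forecast of 2.15 Å for C1-C6 at the transition state came out 0.10 Å too short, which counts as a hit. And the bond of the small ring? It starts as C6-C9 at 1.48 Å at the reactant end of the path, and the saddle point shows C6-C9 at 1.55 Å at the transition state. The forecast of 1.75 Å for C6-C9 came out 0.20 Å too long.

How far have the bonds come? A word on definitions before you read any such figure: the charges are IAO charges and the bond orders are of Wiberg's kind, in the IAO basis, at B3LYP-D3(BJ)/def2-SVP. Counted that way, C1-C6 stands at 30% of its change in bond order at the transition state, and C6-C9 stands at 12% of its change in bond order. In the same terms, on average the two forming and breaking bonds stand at 21% of their change in bond order. As to where the saddle point lies on the path, the blind forecast that the transition state would be early holds: this is an early transition state.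

That leaves the height. One convention, said once: barriers are counted from the minimum at the reactant end of the path; unless something else is named they are given in electronic energy, in the gas phase, at ωB97M-V/def2-TZVP//B3LYP-D3(BJ)/def2-SVP. Across the whole step the calculation finds a reaction energy in electronic energy between the minima at the two ends of the path at ωB97M-V/def2-TZVP//B3LYP-D3(BJ)/def2-SVP in the gas phase that comes to -71.2 kcal/mol. What must be paid to get there? The climb comes out as a 20.0 kcal/mol barrier in electronic energy above the minimum at the reactant end of the path at ωB97M-V/def2-TZVP//B3LYP-D3(BJ)/def2-SVP in the gas phase. For that quantity, the blind forecast of 12.0 kcal/mol for the barrier in electronic energy above the minimum at the reactant end of the path at ωB97M-V/def2-TZVP//B3LYP-D3(BJ)/def2-SVP in the gas phase came out 8.0 kcal/mol too low.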